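In `Brc1ccc([CH2:4][OH:8])cc1` C4 carries the para-bromophenyl ring, the hydroxyl oxygen O8 with H8, and H4. In `CC(C)[CH:6]=[O:2]` C6 carries the isopropyl group and a double bond to O2. The whole step is drawn as `Brc1ccc([CH2:4][OH:8])cc1.CC(C)[CH:6]=[O:2]>>Brc1ccc([CH:4]=[O:8])cc1.CC(C)[CH2:6][OH:2]`. H4-C6 and H8-O2 form, while H4-C4 and O8-H8 break. C4-O8 rises to a double bond and C6-O2 drops to a single bond. The step drawn here, read from left to right, is an uncatalysed transfer of two hydrogens from an alcohol to a carbonyl group.

What should such a step cost? The forecaster reasoned that both hydrogens would shift in one event. The forecaster argued that no metal, acid or base would be there to polarize either partner. The forecaster thought the two neutral molecules would carry the whole burden of organizing both shifts. The ring on C4 should help a little by delocalizing positive character at C4 as H4 leaves. It reasoned that the isopropyl group would slightly reduce the acceptor ability of C6.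

And which side should be favoured? The forecaster reasoned that the new aldehyde would gain conjugation of its carbonyl with the ring. It thought the other carbonyl would start with only weaker stabilization from its alpha branching. It expected H4 to prefer ending on the aliphatic carbon, so the step should run downhill.

Now the height of the climb. The level is ωB97M-V/def2-TZVP//B3LYP-D3(BJ)/def2-SVP in the gas phase and the energies are given in electronic energy, unless something else is named; a barrier is counted from the separated molecules. The calculation gives a 25.4 kcal/mol barrier in electronic energy above the separated molecules at ωB97M-V/def2-TZVP//B3LYP-D3(BJ)/def2-SVP in the gas phase. The blind forecast of 42.0 kcal/mol for the barrier in electronic energy above the separated molecules at ωB97M-V/def2-TZVP//B3LYP-D3(BJ)/def2-SVP in the gas phase came out 16.6 kcal/mol too high.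

Which kind of energy is meant? Zero-point energy is the vibrational energy that a molecule keeps even at absolute zero. With that term in place the saddle point has a 22.5 kcal/mol barrier in electronic energy with zero-point energy above the separated molecules at ωB97M-V/def2-TZVP//B3LYP-D3(BJ)/def2-SVP in the gas phase. Enthalpy comes next, with a 21.7 kcal/mol barrier in enthalpy above the separated molecules at ωB97M-V/def2-TZVP//B3LYP-D3(BJ)/def2-SVP in the gas phase. Free energy then brings a 35.3 kcal/mol barrier in free energy (harmonic, 1 atm) above the separated molecules at ωB97M-V/def2-TZVP//B3LYP-D3(BJ)/def2-SVP in the gas phase. The treatment of the low modes brings in a 36.5 kcal/mol barrier in free energy (low modes after Grimme, 1 atm) above the separated molecules at ωB97M-V/def2-TZVP//B3LYP-D3(BJ)/def2-SVP in the gas phase. The standard state comes last, with a 33.4 kcal/mol barrier in free energy (harmonic, 1 M) above the separated molecules at ωB97M-V/def2-TZVP//B3LYP-D3(BJ)/def2-SVP in the gas phase and a 34.6 kcal/mol barrier in free energy (low modes after Grimme, 1 M) above the separated molecules at ωB97M-V/def2-TZVP//B3LYP-D3(BJ)/def2-SVP in the gas phase.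

What do other levels make of the same geometries? The barrier in electronic energy above the separated molecules in the gas phase, always with the saddle point and the minima on both sides as optimised at B3LYP-D3(BJ)/def2-SVP, comes to 16.3 kcal/mol at B3LYP-D3(BJ)/def2-SVP, 25.7 kcal/mol at B3LYP/6-31G(d), 18.8 kcal/mol at B3LYP-D3(BJ)/6-31G(d), 14.4 kcal/mol at PBE0-D3(BJ)/def2-SVP and 25.4 kcal/mol at ωB97M-V/def2-TZVP. Taken singly, set against B3LYP-D3(BJ)/def2-SVP, B3LYP/6-31G(d)//B3LYP-D3(BJ)/def2-SVP raises the barrier, counted from the separated molecules, by 9.5 kcal/mol, both in electronic energy in the gas phase. Next, set against B3LYP-D3(BJ)/def2-SVP, B3LYP-D3(BJ)/6-31G(d)//B3LYP-D3(BJ)/def2-SVP raises the barrier, counted from the separated molecules, by 2.5 kcal/mol, both in electronic energy in the gas phase. Last of the three, set against B3LYP-D3(BJ)/def2-SVP, PBE0-D3(BJ)/def2-SVP//B3LYP-D3(BJ)/def2-SVP lowers the barrier, counted from the separated molecules, by 1.8 kcal/mol, both in electronic energy in the gas phase.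

What does a surrounding medium do? Going from the gas phase to a conductor-like polarizable continuum model of acetonitrile at B3LYP-D3(BJ)/def2-SVP, in electronic energy, raises the barrier, counted from the separated molecules, by 2.4 kcal/mol, and going from the gas phase to the SMD (solvation model based on density) continuum model of acetonitrile at B3LYP-D3(BJ)/def2-SVP, in electronic energy, raises the barrier, counted from the separated molecules, by 1.9 kcal/mol. Likewise, going from the gas phase to a conductor-like polarizable continuum model of toluene at B3LYP-D3(BJ)/def2-SVP, in electronic energy, raises the barrier, counted from the separated molecules, by 1.4 kcal/mol, and going from the gas phase to the SMD (solvation model based on density) continuum model of toluene at B3LYP-D3(BJ)/def2-SVP, in electronic energy, raises the barrier, counted from the separated molecules, by 1.4 kcal/mol.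

Where does the step lead? The path ends with a 0.8 kcal/mol reaction energy in electronic energy between the minima at the two ends of the path at ωB97M-V/def2-TZVP//B3LYP-D3(BJ)/def2-SVP in the gas phase. It also shows a 0.0 kcal/mol reaction energy in electronic energy between the minima at the two ends of the path at B3LYP-D3(BJ)/def2-SVP in the gas phase. The molecules have a -2.1 kcal/mol reaction energy in electronic energy between the separate, relaxed molecules of the two sides at ωB97M-V/def2-TZVP//B3LYP-D3(BJ)/def2-SVP in the gas phase. The blind forecast of -3.0 kcal/mol for the reaction energy in electronic energy between the separate, relaxed molecules of the two sides at ωB97M-V/def2-TZVP//B3LYP-D3(BJ)/def2-SVP in the gas phase came out 0.9 kcal/mol too low, which counts as a hit.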